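The ring to start from is the one the reacting atoms form at the saddle point, five atoms in all, and it comes out of this reaction: `[N-:7]=[N+:3]=[O:8].COB(OC)[CH:6]=[CH2:4]>>COB(OC)[C@@H:6]1[O:8][N:3]=[N:7][CH2:4]1`. As drawn, from left to right, this step is a 1,3-dipolar cycloaddition of nitrous oxide to an alkene.

One molecule, `[N-:7]=[N+:3]=[O:8]`, is an open chain of three atoms. N7 stands at one end with the formal negative charge, N3 in the middle with the formal positive charge, and O8 at the other end; double bonds link N7 to N3 and N3 to O8. The other molecule, `COB(OC)[CH:6]=[CH2:4]`, has its double bond between C6 and C4. C6 carries one hydrogen and a boron atom, and that boron bears two methoxy groups. C4 is a plain methylene end.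

Two bonds form: O8-C6 joins the oxygen end of the chain to the boron-bearing carbon, and N7-C4 joins the nitrogen end to the methylene carbon. O8-N3 drops to a single bond, and so does C6-C4. The product, `COB(OC)[C@@H:6]1[O:8][N:3]=[N:7][CH2:4]1`, is a neutral five-membered ring, with the formal charges on N7 and N3 gone. C6 now bears hydrogen, boron, O8 and C4, and is a stereocentre as drawn; C4 is a ring methylene.

B3LYP-D3(BJ)/def2-SVP, gas phase, for energies, geometries and harmonic frequencies alike; in this class two molecules meet at the saddle point, and both barriers count from the separated molecules. At absolute zero the vibrations still hold energy, the zero-point energy; its change up to the saddle point corrects the electronic barrier. A correction of +1.1 kcal/mol leads from this step's barrier of 20.1 kcal/mol in electronic energy to 21.2 kcal/mol with zero-point energy. The corrections of 284 counted steps of the class have a median of +1.0 kcal/mol; four fifths lie from +0.7 kcal/mol to +1.2 kcal/mol; the step told here lies inside that range. With only the electronic barrier of a further step in hand: add 1.0 kcal/mol, keep 0.3 kcal/mol as margin; at least four of five counted steps lay inside. For this step the sum is 21.1 kcal/mol, the computed barrier 21.2 kcal/mol: a gap of 0.1 kcal/mol, inside the margin.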